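Bonds to make and break in `[BH3-:1][NH3+:6].N#Cc1cccc([C:2](C2CC2)=[O:5])c1>>[BH2:1][NH2:6].N#Cc1cccc([C@@H:2](C2CC2)[OH:5])c1`: H6-O5 and H1-C2 form, H6-N6 and B1-H1 break. That makes two bonds forming and two breaking, and all four are bonds to a hydrogen atom.

As drawn, from left to right, this step is a transfer of two hydrogens from an amine borane to a carbonyl group.

On the left stand two molecules. The amine borane has boron B1 joined to nitrogen N6, with three hydrogens on each of these atoms. H1 is one of the three on B1, and H6 is one of the three on N6. The drawing puts a formal negative charge on B1 and a formal positive charge on N6.

The other molecule is a ketone. C2 is double-bonded to O5 and carries a cyclopropyl group and a benzene ring. The cyclopropyl group is a three-membered carbon ring, attached through one of its ring carbons. The benzene ring bears a cyano group meta to the ketone carbon. In the ketone, C2 and O5 carry no hydrogen at all.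

Now I follow the atoms across the arrow. H1 leaves B1 and ends up on C2, while H6 leaves N6 and ends up on O5. So the hydrogen arriving at carbon comes from boron, and the hydrogen arriving at oxygen comes from nitrogen. B1 and N6 each give up one hydrogen and each keep two. C2-O5 drops to a single bond.

On the right stand two molecules again. One is the aminoborane, drawn neutral, with the formal charges on B1 and N6 gone. The other is a secondary alcohol, with O5 and H6 making up its hydroxyl group. C2 now bears four different groups: the former H1, the hydroxyl group, the cyclopropyl group and the benzene ring. The product is drawn with one defined configuration at C2. The cyano group and the cyclopropyl group appear on the right just as they do on the left, and the benzene ring still stands on C2.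

Counted from the complex of the two partners, the energies are electronic, at B3LYP-D3(BJ)/def2-SVP in the gas phase; how far a bond has come is measured by the share made of its change in Wiberg bond order from end to end of the path. 14.2 kcal/mol up to the saddle point, -10.1 kcal/mol from end to end of the path. The saddle point has H6-O5 at 1.34 Å (bond order 0.31), H1-C2 at 1.39 Å (bond order 0.41), H6-N6 at 1.16 Å (bond order 0.58) and B1-H1 at 1.37 Å (bond order 0.51). At the saddle point the four forming and breaking bonds have come 39% of their way on the mean; its class, 97 steps computed alike, has a median of 38%, with eight of ten from 35% to 41%: this step lies inside that span. Up to a reaction energy of -15.3 kcal/mol, their median, these steps make up the more downhill half, with saddle points at a median of 38%; the other half at 39%: within a point of each other: in this class the two halves do not part; this step is of the less downhill half. Over 87 classes computed alike the classes' saddle points lie at a median of 27% in the most downhill third of the classes, by their median reaction energies (-107.9 kcal/mol to -31.5 kcal/mol), of 39% in the middle third and of 51% in the third at the uphill end (-9.5 kcal/mol to +39.7 kcal/mol); this step's class, at -15.3 kcal/mol, stands in the middle third; for related steps textbooks know this direction, the more downhill the earlier the saddle point, as the Hammond postulate. On a next step of this step's class allow for 3 points to either side of the class's median: eight of ten or more of its steps lie within that.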